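Start with the groups that sit on or next to the reacting atoms in `COC(=O)c1ccc([C:4]#[N+:7][CH-:9]/[CH:3]=[CH:5]\[CH3:10])cc1>>COC(=O)c1ccc(/[CH:4]=[N:7]/[CH:9]=[CH:3]\[CH:5]=[CH2:10])cc1`. On the left, the benzene ring carries the ester group at one end and, para to it, C4, the carbon of a carbon-nitrogen triple bond. N7 bears a formal plus charge and its neighbour C9 a formal minus charge. C9 is joined to C3, a double bond links C3 and C5, and C5 carries C10, a methyl group. So C4 starts with no hydrogen on it and C10 with three.

On the right, the former H10 sits on C4 and C10 is a methylene end. H10-C4 forms and H10-C10 breaks. C10-C5 rises to a double bond, C3-C9 rises to a double bond, and C5-C3 drops to a single bond. The carbon-nitrogen triple bond is a double bond in the product, and the formal charges are gone.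

As drawn, from left to right, this step is a [1,6] shift of hydrogen from a methyl group, cis to the dipole on the far carbon of the vinyl group, to the nitrile carbon of a C-vinyl nitrile ylide, giving a 2-azatriene.

For anyone planning around this step, three things are open. How high is the barrier to carrying H10 across from C10 to C4? How much energy does the whole step give out? And how far do those numbers differ from one level of theory to another?

The saddle point and the minima on both sides were optimised at B3LYP-D3(BJ)/def2-SVP, and every other level here is a single point on those structures. Here the level is B3LYP-D3(BJ)/def2-SVP in the gas phase, energies are told in electronic energy and a barrier is measured from the reactant at its lowest located minimum, save where something else is named. The calculation gives a barrier that comes to 11.6 kcal/mol above the reactant at its lowest located minimum, in electronic energy at B3LYP-D3(BJ)/def2-SVP in the gas phase. Across the whole step comes a reaction energy of -26.8 kcal/mol between the reactant and the product, each at its lowest located minimum, in electronic energy at B3LYP-D3(BJ)/def2-SVP in the gas phase.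

The next single point keeps the functional of the geometry's level and takes another basis set. Here the step has a barrier that comes to 13.1 kcal/mol above the reactant at its lowest located minimum, in electronic energy at B3LYP-D3(BJ)/def2-TZVP//B3LYP-D3(BJ)/def2-SVP in the gas phase. Its overall balance is a reaction energy of -27.3 kcal/mol between the reactant and the product, each at its lowest located minimum, in electronic energy at B3LYP-D3(BJ)/def2-TZVP//B3LYP-D3(BJ)/def2-SVP in the gas phase. In electronic energy in the gas phase, the change from B3LYP-D3(BJ)/def2-SVP to B3LYP-D3(BJ)/def2-TZVP//B3LYP-D3(BJ)/def2-SVP raises the barrier, counted from the reactant at its lowest located minimum, by 1.5 kcal/mol.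

Now for a different pairing of functional and basis set. This single point yields a barrier that comes to 14.5 kcal/mol above the reactant at its lowest located minimum, in electronic energy at B3LYP/6-31G(d)//B3LYP-D3(BJ)/def2-SVP in the gas phase. Beside it stands a reaction energy of -27.7 kcal/mol between the reactant and the product, each at its lowest located minimum, in electronic energy at B3LYP/6-31G(d)//B3LYP-D3(BJ)/def2-SVP in the gas phase. In electronic energy in the gas phase, the change from B3LYP-D3(BJ)/def2-SVP to B3LYP/6-31G(d)//B3LYP-D3(BJ)/def2-SVP raises the barrier, counted from the reactant at its lowest located minimum, by 2.9 kcal/mol.

The next one keeps that basis set and takes another functional. The hydrogen shift then has a barrier that comes to 13.7 kcal/mol above the reactant at its lowest located minimum, in electronic energy at M06-2X/6-31G(d)//B3LYP-D3(BJ)/def2-SVP in the gas phase. The overall balance comes out as a reaction energy of -29.6 kcal/mol between the reactant and the product, each at its lowest located minimum, in electronic energy at M06-2X/6-31G(d)//B3LYP-D3(BJ)/def2-SVP in the gas phase. In electronic energy in the gas phase, the change from B3LYP-D3(BJ)/def2-SVP to M06-2X/6-31G(d)//B3LYP-D3(BJ)/def2-SVP raises the barrier, counted from the reactant at its lowest located minimum, by 2.1 kcal/mol.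

One level remains, and it shares its basis set with the first single point. The step there has a barrier that comes to 11.4 kcal/mol above the reactant at its lowest located minimum, in electronic energy at PBE0-D3(BJ)/def2-TZVP//B3LYP-D3(BJ)/def2-SVP in the gas phase. For reactant against product, the calculation has a reaction energy of -27.1 kcal/mol between the reactant and the product, each at its lowest located minimum, in electronic energy at PBE0-D3(BJ)/def2-TZVP//B3LYP-D3(BJ)/def2-SVP in the gas phase. In electronic energy in the gas phase, the change from B3LYP-D3(BJ)/def2-SVP to PBE0-D3(BJ)/def2-TZVP//B3LYP-D3(BJ)/def2-SVP moves the barrier, counted from the reactant at its lowest located minimum, by 0.2 kcal/mol: the two values count as about the same.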